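Start with what sits where. The azide `Fc1c(F)c(F)c([N:1]=[N+:6]=[N-:5])c(F)c1F` is a three-nitrogen chain. N1 carries the pentafluorophenyl ring, N6 is the middle nitrogen with the formal positive charge, and N5 is the bare end with the formal negative charge. The alkene `NC(=O)[CH:9]=[CH2:2]` has two different ends as well: C9 carries the primary amide group and one hydrogen, and C2 is the bare methylene end. So each partner has one end with a substituent and one end without, and the chain can lie over the double bond in two ways.

That is the whole fork, and both branches close a ring of five atoms. On the substituted carbon at terminal nitrogen path, N1-C2 and N5-C9 form, which gives `NC(=O)[C@H:9]1[CH2:2][N:1](c2c(F)c(F)c(F)c(F)c2F)[N:6]=[N:5]1`. On the substituted carbon at substituted nitrogen path, N1-C9 and N5-C2 form, which gives `NC(=O)[C@H]1CN=NN1c1c(F)c(F)c(F)c(F)c1F`. With labels, the two reactions are `Fc1c(F)c(F)c([N:1]=[N+:6]=[N-:5])c(F)c1F.NC(=O)[CH:9]=[CH2:2]>>NC(=O)[C@@H:9]1[N:5]=[N:6][N:1](c2c(F)c(F)c(F)c(F)c2F)[CH2:2]1` and `Fc1c(F)c(F)c([N:1]=[N+:6]=[N-:5])c(F)c1F.NC(=O)[CH:9]=[CH2:2]>>NC(=O)[C@@H:9]1[N:1](c2c(F)c(F)c(F)c(F)c2F)[N:6]=[N:5][CH2:2]1`. On either path C2-C9 drops to a single bond, and N1-N6 drops to a single bond too. The two products are isomers, and N6 sits between N1 and N5 in both. What differs is the neighbour of N1: in the terminal nitrogen product C2 stands between N1 and the amide-bearing C9, while in the substituted nitrogen product N1 and C9 are bonded directly. In both transition states, the amide carbonyl group is s-cis to the reacting C2-C9 double bond.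

What could one guess from the drawings alone? The forecaster reasoned that the amide group would pull electron density out of the alkene. It reasoned that the azide's filled orbital donating into the alkene's empty orbital would then carry the larger share of the interaction. That empty orbital was expected to be polarised toward C2, and the filled orbital was mistakenly expected to be concentrated on N5, though in an azide its larger lobe is on the substituted nitrogen, here N1. On that mistaken premise, matching the large lobes would pair N5 with C2 and would send C9 onto N1. The forecaster thought that the fluorines would pull density away from N1 and that the reverse orbital interaction would become more competitive. It judged that the lobe matching would still outweigh this. The forecaster expected that the substituted carbon at substituted nitrogen path would have the lower barrier.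

Barriers are counted from the separated molecules; unless something else is named they are given in electronic energy, in the gas phase, at ωB97M-V/def2-TZVP//B3LYP-D3(BJ)/def2-SVP. On the two orientations, the blind forecast that the substituted carbon at substituted nitrogen path would have the lower barrier does not hold: the barrier in electronic energy above the separated molecules at ωB97M-V/def2-TZVP//B3LYP-D3(BJ)/def2-SVP in the gas phase on the substituted carbon at substituted nitrogen path, 13.8 kcal/mol, and that on the substituted carbon at terminal nitrogen path, 14.3 kcal/mol, are about the same.

Next, the saddle points, one path at a time. A note on terms: by bond order is meant the Wiberg bond order in the IAO basis, at B3LYP-D3(BJ)/def2-SVP. Take the terminal nitrogen orientation to begin with, where the optimised structure has 2.09 Å for N1-C2 and 2.19 Å for N5-C9 at the transition state of the substituted carbon at terminal nitrogen path. In bond order, N1-C2 stands at 36% of its change in bond order, and N5-C9 stands at 33% of its change in bond order. Now the other orientation, where the optimised structure has 2.20 Å for N1-C9 and 2.02 Å for N5-C2 at the transition state of the substituted carbon at substituted nitrogen path. Here N1-C9 stands at 30% of its change in bond order, and N5-C2 stands at 43% of its change in bond order.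

Now for the two barriers side by side: the barrier in electronic energy above the separated molecules at ωB97M-V/def2-TZVP//B3LYP-D3(BJ)/def2-SVP in the gas phase of the substituted carbon at terminal nitrogen path and that of the substituted carbon at substituted nitrogen path lie 0.5 kcal/mol apart, which counts as about the same. The substituted carbon at substituted nitrogen path and the substituted carbon at terminal nitrogen path lie too close to name a winner.

What can be said about the saddle points themselves? Looking at the two new bonds of one path, N1-C2 and N5-C9 are about equally far along at the transition state of the substituted carbon at terminal nitrogen path. As for where the saddle points sit between the two sides, the transition state is early in both paths.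

Then the two isomeric rings: the reaction energy in electronic energy between the separate, relaxed molecules of the two sides at ωB97M-V/def2-TZVP//B3LYP-D3(BJ)/def2-SVP in the gas phase on the substituted carbon at substituted nitrogen path, -30.7 kcal/mol, is higher than that on the substituted carbon at terminal nitrogen path, -32.0 kcal/mol. One more pair of numbers belongs to the same two saddle points, taken at the level of the geometries: the barrier in electronic energy above the separated molecules at B3LYP-D3(BJ)/def2-SVP in the gas phase on the substituted carbon at substituted nitrogen path, 6.9 kcal/mol, is lower than that on the substituted carbon at terminal nitrogen path, 8.4 kcal/mol.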